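Reading `N#Cc1ccc([C:9]2=[CH:3][CH2:2][S:5][CH:8]=[CH:6]2)cc1>>N#Cc1ccc(/[C:9]([CH:3]=[CH2:2])=[CH:6]/[CH:8]=[S:5])cc1` from the reacting atoms outward, a phenyl ring carrying a cyano group para to its link sits on C9, and a methylene group, C2, sits next to the sulfur atom S5. The step drawn here, read from left to right, is a six-electron ring opening of a 2H-thiopyran, in which the bond from sulfur to the saturated ring carbon breaks, to an open-chain thiocarbonyl compound with a cis middle double bond.

The left side, `N#Cc1ccc([C:9]2=[CH:3][CH2:2][S:5][CH:8]=[CH:6]2)cc1`, is a six-membered ring of five carbons and one sulfur, with double bonds between C9 and C3 and between C6 and C8. The right side, `[CH2:2]=[CH:3]/[C:9](=[CH:6]\[CH:8]=[S:5])c1ccc(C#N)cc1`, is an open chain of those same six atoms, with S5 at one end and the methylene carbon C2 at the other. Neither side carries a formal charge. S5-C2 breaks, and it is the one bond gone outright; no pair of atoms that stood apart on the left is joined on the right. S5-C8 rises to a double bond, which leaves the sulfur with one bond partner on the right, C8, and C8 holds one hydrogen there. C2-C3 rises to a double bond, and C3 holds one hydrogen at that new double bond. C9-C6 rises to a double bond, with the aryl group on C9 and one hydrogen on C6. C3-C9 drops to a single bond, and C6-C8 drops to a single bond.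

Energies, geometries and harmonic frequencies alike come from B3LYP-D3(BJ)/def2-SVP, gas phase; in this class one molecule becomes another; both reaction energies are differences between the reactant and the product, each at its lowest located minimum, product side less reactant side. For this step the calculation gives a reaction energy of 15.3 kcal/mol in electronic energy and of 14.3 kcal/mol with zero-point energy: its correction is -1.0 kcal/mol. With the count of molecules unchanged no vibration is won from free motion or lost to it; each vibration holds zero-point energy even at absolute zero, and the correction comes from how stiff the vibrations are on either side. Across all classes, over 14,077 computed steps in which one molecule becomes another (none larger than 26 non-hydrogen atoms), the corrections centre on a median of 0.0 kcal/mol, with four in five between -0.9 kcal/mol and +1.8 kcal/mol; without a class to go by, the estimate is the electronic reaction energy itself, give or take 1.8 kcal/mol. Narrowed to this class (290 counted steps) the median correction is -1.0 kcal/mol and four in five fall between -1.2 kcal/mol and -0.8 kcal/mol; this step lies inside that range. Knowing the class sharpens the estimate: take 1.0 kcal/mol off the electronic reaction energy of a further step to reach the one with zero-point energy, margin 0.2 kcal/mol (how far that range reaches from its median); the margins told here describe the correction's spread, not the reaction energy's accuracy. This step by the coarser rule: 15.3 kcal/mol unchanged, against 14.3 kcal/mol from the calculation, a gap of 1.0 kcal/mol, inside that rule's margin of 1.8 kcal/mol. With the class's median, 15.3 kcal/mol less 1.0 kcal/mol, the estimate for this step, 14.3 kcal/mol, meets the computed value to the tenth; on this step the class's rule is the closer of the two.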